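Which bonds change when this ylide moves a hydrogen, and what barrier should I allow for?

Look at what sits around the reacting atoms in the reaction as drawn: `CC(C)(C)[N+:7](=[CH2:4])[CH-:3][CH:8]=[C:9](C)[CH3:10]>>CC(C)(C)[N:7]([CH3:4])/[CH:3]=[CH:8]\[C:9](C)=[CH2:10]`.

The step drawn here, read from left to right, is a [1,6] shift of hydrogen from a methyl group, cis to the dipole on the far carbon of the vinyl group, to the methylene end of a vinyl azomethine ylide, giving an N-methyl-1-aminodiene.

C4 is a methylene end, joined by a double bond to N7. N7 carries the formal positive charge and a tert-butyl group. Its third neighbour, C3, carries the formal negative charge and one hydrogen. C3 is bonded to C8, which has a double bond to C9. C9 bears two methyl groups, and one of them is C10, the carbon that holds H10.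

In this one step the H10-C10 bond breaks and the H10-C4 bond forms. N7-C4 drops to a single bond, and C9-C8 drops to a single bond. C8-C3 rises to a double bond, and C10-C9 rises to a double bond. The product carries no formal charges: C4 is now a methyl group on N7, C10 is a methylene end, and N7 and C9 stand cis on the new C8-C3 double bond.

Barriers from the reactant at its lowest located minimum, in electronic energy, in the gas phase, on geometries optimised at B3LYP-D3(BJ)/def2-SVP.

7.0 kcal/mol at B3LYP-D3(BJ)/def2-SVP, 9.2 kcal/mol at ωB97M-V/def2-TZVP: this step's barrier moves by +2.2 kcal/mol between the two.

Computed alike, 127 steps of its class show a median move of +2.3 kcal/mol; the middle eight tenths reach from +1.2 kcal/mol to +3.3 kcal/mol: this step lies inside that span.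

The class's median added to the barrier at B3LYP-D3(BJ)/def2-SVP estimates the barrier at ωB97M-V/def2-TZVP for a next step computed alike, 1.1 kcal/mol being the allowance: it held in eight of ten or more of these steps.

Left as it stands, this step's 7.0 kcal/mol at B3LYP-D3(BJ)/def2-SVP lies 2.2 kcal/mol from its barrier at ωB97M-V/def2-TZVP; adding the median gives 9.3 kcal/mol and leaves 0.1 kcal/mol: within the allowance.

This step is itself among the 127 steps counted.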